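`[CH:7]#[N+:2][S-:4].C[C:1](C)=[CH:5]C=O>>C[C:1]1(C)[CH:7]=[N:2][S:4][C@@H:5]1C=O`

`[CH:7]#[N+:2][S-:4].CCO[CH:5]=[C:1](C)C>>CCO[C@@H:5]1[S:4][N:2]=[CH:7][C:1]1(C)C`

Read from left to right, both reactions drawn here are of one class: each is a 1,3-dipolar cycloaddition of a nitrile sulfide to an alkene.

One change separates the two drawings: the formyl member carries a formyl group on C5 of the alkene, and the ethoxy member carries an ethoxy group on that same atom, bonded through its oxygen. Everything else is shared. The dipole is the same in both, a three-atom chain C7-N2-S4: C7 bears one hydrogen and is triply bonded to N2, which has a formal plus charge, and S4 at the other end has a formal minus charge. In the alkene, C1 carries two methyl groups and is double-bonded to C5, which also has one hydrogen. Two bonds form in each reaction: C7-C1 and S4-C5. No bond breaks. C1-C5 drops to a single bond, and C7-N2 goes from triple in the dipole to double in the product. The varied group sits directly on a reacting atom: C5 is the alkene carbon that takes the new bond to S4. Each product is a five-membered ring of C1, C7, N2, S4 and C5, with N2 bonded to S4 and double-bonded to C7. C1 keeps both methyl groups as a quaternary ring carbon, and C5 is a stereocentre bearing hydrogen plus the formyl or ethoxy group.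

For either member a barrier is the height above the separated molecules; which barrier is the lower is said only for gaps over 1.0 kcal/mol; each structure is the one optimised in the gas phase, with the solvent model added by a single-point calculation; the numbers compared are electronic energies at B3LYP-D3(BJ)/def2-SVP. In the gas phase, the formyl member has a barrier of 4.2 kcal/mol and the ethoxy member one of 2.2 kcal/mol: the two lie 2.0 kcal/mol apart, and the ethoxy member has the lower barrier. In a conductor-like polarizable continuum model of toluene the barrier is 5.4 kcal/mol for the formyl member and 3.0 kcal/mol for the ethoxy member, a gap of 2.4 kcal/mol with the ethoxy member as the lower. The change from the gas phase to the conductor-like model of toluene moves the formyl member's barrier by +1.2 kcal/mol and the ethoxy member's by +0.8 kcal/mol: the gap (the ethoxy member's barrier less the formyl member's) goes from -2.0 kcal/mol to -2.4 kcal/mol and so moves by 0.4 kcal/mol. Among 522 counted pairs that 364 reactions of the class form, a single barrier moves by a median of 1.5 kcal/mol, the gap of a pair by a median of 0.3 kcal/mol, signs left aside; eight of ten gaps stay within 0.6 kcal/mol; of the 284 pairs whose gap is called in the gas phase, the order in the conductor-like model of toluene is the same in 258, the reverse in none and too close to call in 26; this pair is one of those counted. If a further pair of this class is in question, the gap in the conductor-like model of toluene is estimated as the gap in the gas phase, plus or minus 0.6 kcal/mol in eight cases of ten; a barrier by itself moves by 1.5 kcal/mol in the median, at least twice as far as a gap (0.3 kcal/mol); how true the continuum model is lies outside these numbers. Here the gap moves by 0.4 kcal/mol, which is within the allowance of 0.6 kcal/mol; the order of the two holds, with the ethoxy member the lower in the gas phase as in the conductor-like model of toluene.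

How often such an estimate holds was counted on some computed cases of the class; for further cases it may hold less often.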